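In the propargyl sulfinate `C[S@@:6](=O)[O:2][CH2:7][C:9]#[C:1]c1ccc(F)cc1`, S6 carries a methyl group and a doubly bonded oxygen, and its single bond to O2 links it to the methylene carbon C7. C7 is joined to C9, and the triple bond C9-C1 ends at C1, which bears the fluorophenyl ring. The drawn product is `C[S@@:6](=O)(=[O:2])[C:1](c1ccc(F)cc1)=[C:9]=[CH2:7]`: S6 now sits on C1 and holds two doubly bonded oxygens, and C1, C9 and C7 stand in a row as an allene with a methylene end. The step drawn here, read from left to right, is a [2,3] rearrangement of a propargyl sulfinate to an allenyl sulfone.

Reading the two drawings against each other, C1-S6 forms and C7-O2 breaks. C9-C7 rises to a double bond, O2-S6 rises to a double bond, and C1-C9, the triple bond of the reactant, stands as a double bond in the product. At the saddle point the reacting atoms form a ring of five atoms. That saddle point and the minima on both sides were optimised at B3LYP-D3(BJ)/def2-SVP in gas phase, and every other level named below is a single point on those geometries.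

Three questions are open. How high is the climb to this saddle point? What does each single point give for that climb and for the reaction energy? How far, and in which direction, does each barrier lie from the value of the optimisation?

Unless the sentence names something else, read every energy as electronic energy at B3LYP-D3(BJ)/def2-SVP in the gas phase and every barrier as measured from the reactant at its lowest located minimum. The climb from the sulfinate to the saddle point comes to a 34.3 kcal/mol barrier at B3LYP-D3(BJ)/def2-SVP in the gas phase, in electronic energy, above the reactant at its lowest located minimum. The first single point gives a 33.7 kcal/mol barrier at B3LYP/6-31G(d)//B3LYP-D3(BJ)/def2-SVP in the gas phase, in electronic energy, above the reactant at its lowest located minimum. The second brings a 37.1 kcal/mol barrier at B3LYP/def2-SVP//B3LYP-D3(BJ)/def2-SVP in the gas phase, in electronic energy, above the reactant at its lowest located minimum. The third brings a 32.4 kcal/mol barrier at ωB97X-D/def2-TZVP//B3LYP-D3(BJ)/def2-SVP in the gas phase, in electronic energy, above the reactant at its lowest located minimum.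

Now the product side. The sulfone and the sulfinate stand apart by a 1.6 kcal/mol reaction energy at B3LYP-D3(BJ)/def2-SVP in the gas phase, in electronic energy, between the reactant and the product, each at its lowest located minimum. The first single point on these minima gives a 0.3 kcal/mol reaction energy at B3LYP/6-31G(d)//B3LYP-D3(BJ)/def2-SVP in the gas phase, in electronic energy, between the reactant and the product, each at its lowest located minimum. The second brings a 5.5 kcal/mol reaction energy at B3LYP/def2-SVP//B3LYP-D3(BJ)/def2-SVP in the gas phase, in electronic energy, between the reactant and the product, each at its lowest located minimum. The third brings a -14.0 kcal/mol reaction energy at ωB97X-D/def2-TZVP//B3LYP-D3(BJ)/def2-SVP in the gas phase, in electronic energy, between the reactant and the product, each at its lowest located minimum.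

What remains is the distance of each barrier from the value of the optimisation, taken in the same sequence. For the first single point, going from B3LYP-D3(BJ)/def2-SVP to B3LYP/6-31G(d)//B3LYP-D3(BJ)/def2-SVP, in electronic energy in the gas phase, moves the barrier, counted from the reactant at its lowest located minimum, by 0.6 kcal/mol: the two values count as about the same. The dispersion term has a number of its own: at B3LYP-D3(BJ)/def2-SVP, in electronic energy, the D3(BJ) dispersion term lowers the barrier, counted from the reactant at its lowest located minimum, by 2.8 kcal/mol. For the third single point, going from B3LYP-D3(BJ)/def2-SVP to ωB97X-D/def2-TZVP//B3LYP-D3(BJ)/def2-SVP, in electronic energy in the gas phase, lowers the barrier, counted from the reactant at its lowest located minimum, by 1.9 kcal/mol.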